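What can be read off the drawing before any energy is known? In `CC(=O)[C:6]#[N+:8][O-:5]` the carbon C6 carries an acetyl group and is tied through N8 to the oxide oxygen O5. In `CO[C:1](C)=[CH2:9]` the carbon C1 bears a methyl and a methoxy group, while C9 is a bare methylene end. The product `CO[C@:1]1(C)[O:5][N:8]=[C:6](C(C)=O)[CH2:9]1` demands that C6-C9 forms and O5-C1 forms, and the reacting atoms make a ring of five at the saddle point.

How high should the climb be? The forecaster reasoned that the methoxy group pushes electron density onto the methylene end. It reasoned that the acetyl group pulls density out of the dipole, so that the two partners would be well paired. The barrier was therefore expected to lie below that of a plain alkene, although the forecaster thought that the fully substituted carbon would add some cost. For the reaction energy the forecaster argued that trading two pi bonds for two sigma bonds should release much energy, and it expected the fully substituted centre to take a little back.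

Which convention applies has to be fixed before any value: what follows is electronic energy at ωB97M-V/def2-TZVP on geometries from B3LYP-D3(BJ)/def2-SVP in the gas phase wherever nothing else is named, with each barrier counted from the separated molecules. The saddle point then stands as a 10.7 kcal/mol barrier in electronic energy above the separated molecules at ωB97M-V/def2-TZVP//B3LYP-D3(BJ)/def2-SVP in the gas phase. The blind forecast of 9.0 kcal/mol for the barrier in electronic energy above the separated molecules at ωB97M-V/def2-TZVP//B3LYP-D3(BJ)/def2-SVP in the gas phase was 1.7 kcal/mol too low, which counts as a hit. The product side is reached with a reaction energy of -57.1 kcal/mol in electronic energy between the separate, relaxed molecules of the two sides at ωB97M-V/def2-TZVP//B3LYP-D3(BJ)/def2-SVP in the gas phase. On that second quantity, the blind forecast of -38.0 kcal/mol for the reaction energy in electronic energy between the separate, relaxed molecules of the two sides at ωB97M-V/def2-TZVP//B3LYP-D3(BJ)/def2-SVP in the gas phase was 19.1 kcal/mol too high.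

Is the bare electronic value the one to quote? Step by step, going from electronic energy to electronic energy with zero-point energy at B3LYP-D3(BJ)/def2-SVP in the gas phase moves the barrier, counted from the separated molecules, by 0.5 kcal/mol, which counts as about the same. Next, going from electronic energy to enthalpy at B3LYP-D3(BJ)/def2-SVP in the gas phase moves the barrier, counted from the separated molecules, by 0.2 kcal/mol, which counts as about the same. The free energy of activation is the free energy of the transition state minus that of the chosen starting point, thermal and entropic terms included. For it, going from electronic energy to free energy (harmonic, 1 atm) at B3LYP-D3(BJ)/def2-SVP in the gas phase raises the barrier, counted from the separated molecules, by 12.8 kcal/mol. With the standard state changed, the calculation yields a 21.6 kcal/mol barrier in free energy (harmonic, 1 M) above the separated molecules at ωB97M-V/def2-TZVP//B3LYP-D3(BJ)/def2-SVP in the gas phase. Treating the low modes differently leaves a 22.2 kcal/mol barrier in free energy (low modes after Grimme, 1 M) above the separated molecules at ωB97M-V/def2-TZVP//B3LYP-D3(BJ)/def2-SVP in the gas phase.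

From where is all this counted? The two partners can meet in a complex, and from there the same saddle point means a 12.1 kcal/mol barrier in electronic energy above the complex of the two partners at ωB97M-V/def2-TZVP//B3LYP-D3(BJ)/def2-SVP in the gas phase.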